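Start from the drawing, `COC(=O)[C:2]1=[C:8](C=O)[C@@H:7]2O[C@H:9]1[CH:4]=[CH:6]2>>COC(=O)[C:2]#[C:8]C=O.o1[cH:7][cH:6][cH:4][cH:9]1`. On the left, C2 carries the ester group and C8 the aldehyde group, and C2 and C8 are joined by a double bond. C2 is also bonded to C9, and C8 to C7. C7 and C9 are the two bridgehead carbons, each with one hydrogen, and the ring oxygen links them. The other double bond is between C4 and C6, with C6 on C7 and C4 on C9. Two bonds break: C7-C8 and C9-C2. In the drawn product, C2 and C8 share a triple bond. The other product is a ring of five atoms. There C7-C6 and C4-C9 gain double-bond character, and C6-C4 drops to a single bond.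

As drawn, from left to right, this step is a retro-Diels-Alder loss of an alkyne from a 7-oxanorbornadiene to a furan.

From the structures one would expect the forming furan ring to ease the break. The forecaster reasoned that conjugation with the ester and aldehyde groups should stabilise the new triple bond. It reasoned that the new pi bond would be weaker than the two sigma bonds lost, so the step should be uphill in electronic energy. It judged that the furan ring and the conjugation should offset that loss without overcoming it. The forecaster inferred one figure for the barrier and one for the reaction energy from these lines.

Time to fix the convention. Energies are given in electronic energy at ωB97M-V/def2-TZVP//B3LYP-D3(BJ)/def2-SVP in the gas phase, unless something else is named, and a barrier is counted from the reactant at its lowest located minimum. The climb to the saddle point comes to a barrier of 41.3 kcal/mol in electronic energy above the reactant at its lowest located minimum at ωB97M-V/def2-TZVP//B3LYP-D3(BJ)/def2-SVP in the gas phase. The blind forecast of 29.0 kcal/mol for the barrier in electronic energy above the reactant at its lowest located minimum at ωB97M-V/def2-TZVP//B3LYP-D3(BJ)/def2-SVP in the gas phase lies 12.3 kcal/mol under the calculated value.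

That is one number for this saddle point, and the kind of energy can be swapped. Zero-point energy brings a barrier of 38.6 kcal/mol in electronic energy with zero-point energy above the reactant at its lowest located minimum at ωB97M-V/def2-TZVP//B3LYP-D3(BJ)/def2-SVP in the gas phase. Moving on to enthalpy brings a barrier of 39.2 kcal/mol in enthalpy above the reactant at its lowest located minimum at ωB97M-V/def2-TZVP//B3LYP-D3(BJ)/def2-SVP in the gas phase. Next comes the quantity that a rate is reckoned from. Here the calculation has a barrier of 37.5 kcal/mol in free energy (harmonic, 1 atm) above the reactant at its lowest located minimum at ωB97M-V/def2-TZVP//B3LYP-D3(BJ)/def2-SVP in the gas phase. Handling the low modes after Grimme brings a barrier of 37.9 kcal/mol in free energy (low modes after Grimme, 1 atm) above the reactant at its lowest located minimum at ωB97M-V/def2-TZVP//B3LYP-D3(BJ)/def2-SVP in the gas phase. Switching the standard state brings a barrier of 37.5 kcal/mol in free energy (harmonic, 1 M) above the reactant at its lowest located minimum at ωB97M-V/def2-TZVP//B3LYP-D3(BJ)/def2-SVP in the gas phase. Making both changes brings a barrier of 37.9 kcal/mol in free energy (low modes after Grimme, 1 M) above the reactant at its lowest located minimum at ωB97M-V/def2-TZVP//B3LYP-D3(BJ)/def2-SVP in the gas phase.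

Now the level of theory, on unchanged geometries. Keeping the structures of the saddle point and of the minima on both sides as B3LYP-D3(BJ)/def2-SVP gave them, the barrier in electronic energy above the reactant at its lowest located minimum in the gas phase is 33.8 kcal/mol at B3LYP-D3(BJ)/def2-SVP, 34.0 kcal/mol at B3LYP/6-31G(d), 34.4 kcal/mol at B3LYP-D3(BJ)/6-31G(d) and 41.3 kcal/mol at ωB97M-V/def2-TZVP. Measured against the geometry's own level, two of these can be compared directly. Going from B3LYP-D3(BJ)/def2-SVP to B3LYP/6-31G(d)//B3LYP-D3(BJ)/def2-SVP, in electronic energy in the gas phase, moves the barrier, counted from the reactant at its lowest located minimum, by 0.2 kcal/mol, which counts as about the same. Going from B3LYP-D3(BJ)/def2-SVP to B3LYP-D3(BJ)/6-31G(d)//B3LYP-D3(BJ)/def2-SVP, in electronic energy in the gas phase, moves the barrier, counted from the reactant at its lowest located minimum, by 0.6 kcal/mol, which counts as about the same.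

Last, where the step leads. The path ends with a 21.2 kcal/mol reaction energy in electronic energy between the minima at the two ends of the path at ωB97M-V/def2-TZVP//B3LYP-D3(BJ)/def2-SVP in the gas phase. The geometry's level has a 17.2 kcal/mol reaction energy in electronic energy between the minima at the two ends of the path at B3LYP-D3(BJ)/def2-SVP in the gas phase. Full separation gives a 26.1 kcal/mol reaction energy in electronic energy between the separate, relaxed molecules of the two sides at ωB97M-V/def2-TZVP//B3LYP-D3(BJ)/def2-SVP in the gas phase. The blind forecast of 11.0 kcal/mol for the reaction energy in electronic energy between the separate, relaxed molecules of the two sides at ωB97M-V/def2-TZVP//B3LYP-D3(BJ)/def2-SVP in the gas phase lies 15.1 kcal/mol under the calculated value.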